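Five atoms make up the ring of `COC(=O)O[C:4]1=[CH:3][C@H:8](C)[S:2](=O)(=O)[CH2:9]1`. C4 bears the oxygen of a carbonate group and is doubly bonded to C3. C8 bears a methyl group. S2 bears two oxygens and stands between C8 and the methylene carbon C9. The step as drawn is `COC(=O)O[C:4]1=[CH:3][C@H:8](C)[S:2](=O)(=O)[CH2:9]1>>COC(=O)O[C:4](/[CH:3]=[CH:8]/C)=[CH2:9].O=[S:2]=O`.

Which bonds have to change? Comparing the two sides, S2 leaves with its two oxygens, so C8-S2 and C9-S2 break. C3-C4 drops to a single bond, and C8-C3 and C4-C9 each rise to a double bond. As drawn, from left to right, this step is a cheletropic loss of sulfur dioxide from a 3-sulfolene to a diene.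

The saddle point and the minima on both sides were optimised at B3LYP-D3(BJ)/def2-SVP, and every other level here is a single point on those structures. How high does the saddle point stand at the level of the optimisation, and what is the energy of the whole step? Energies are given in electronic energy at B3LYP-D3(BJ)/def2-SVP in the gas phase, unless something else is named, and a barrier is counted from the reactant at its lowest located minimum. For this saddle point the calculation gives a 19.2 kcal/mol barrier in electronic energy above the reactant at its lowest located minimum at B3LYP-D3(BJ)/def2-SVP in the gas phase. The whole step carries a reaction energy of 6.4 kcal/mol in electronic energy between the separate, relaxed molecules of the two sides at B3LYP-D3(BJ)/def2-SVP in the gas phase.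

What do these structures give with another basis set? This single point yields a 21.3 kcal/mol barrier in electronic energy above the reactant at its lowest located minimum at B3LYP-D3(BJ)/6-31G(d)//B3LYP-D3(BJ)/def2-SVP in the gas phase. Set against B3LYP-D3(BJ)/def2-SVP, B3LYP-D3(BJ)/6-31G(d)//B3LYP-D3(BJ)/def2-SVP raises the barrier, counted from the reactant at its lowest located minimum, by 2.1 kcal/mol, both in electronic energy in the gas phase. The whole step here carries a reaction energy of 10.3 kcal/mol in electronic energy between the separate, relaxed molecules of the two sides at B3LYP-D3(BJ)/6-31G(d)//B3LYP-D3(BJ)/def2-SVP in the gas phase.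

And with another functional on the basis set of the optimisation? For the saddle point, this single point comes to a 26.3 kcal/mol barrier in electronic energy above the reactant at its lowest located minimum at PBE0-D3(BJ)/def2-SVP//B3LYP-D3(BJ)/def2-SVP in the gas phase. Set against B3LYP-D3(BJ)/def2-SVP, PBE0-D3(BJ)/def2-SVP//B3LYP-D3(BJ)/def2-SVP raises the barrier, counted from the reactant at its lowest located minimum, by 7.1 kcal/mol, both in electronic energy in the gas phase. For the whole step the calculation has a reaction energy of 17.7 kcal/mol in electronic energy between the separate, relaxed molecules of the two sides at PBE0-D3(BJ)/def2-SVP//B3LYP-D3(BJ)/def2-SVP in the gas phase.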